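Take the drawing and look at what sits on the reacting atoms: `[BH3-:9][NH3+:3].C/[N:4]=[CH:6]/c1ccccc1Cl>>[BH2:9][NH2:3].C[NH:4][CH2:6]c1ccccc1Cl`. The step drawn here, read from left to right, is a transfer of two hydrogens from an amine borane to an imine. What do you see on the left? You see ammonia borane, with three hydrogens and a formal positive charge on N3, and three hydrogens and a formal negative charge on B9. H3 is one of the hydrogens on N3, and H9 is one of those on B9. The partner is an imine: N4 carries a methyl group, and C6 carries one hydrogen and a benzene ring with a chlorine on the ring carbon next to the point of attachment. Where do the named hydrogens go? H3 passes from N3 to N4: H3-N3 breaks and H3-N4 forms. H9 passes from B9 to C6: B9-H9 breaks and H9-C6 forms. C6-N4 drops to a single bond. What do you have on the right? One product is an amine, with two hydrogens on C6. In the other, B9 and N3 each hold two hydrogens, and neither bears a formal charge. As its zero a barrier has the separated molecules; the structures are the gas-phase ones throughout, and a solvent model is laid on them in single-point calculations; all barriers rest on electronic energies from B3LYP-D3(BJ)/def2-SVP. This step has a barrier of 5.8 kcal/mol in the gas phase and one of 14.7 kcal/mol in a conductor-like polarizable continuum model of acetonitrile; the shift with the change of medium is +8.9 kcal/mol. With 117 steps of this class counted, a median shift of +9.4 kcal/mol is found, and a span of +6.9 kcal/mol to +11.1 kcal/mol for eight of ten; this step, itself counted, lies within that span. As for a further step of this class, add 9.4 kcal/mol to its barrier in the gas phase to estimate the one in the conductor-like model of acetonitrile; the margin that goes with the estimate is 2.5 kcal/mol (so far does the span reach from its median); such a margin leaves the continuum model's own error aside. This step's barrier by the rule is 5.8 kcal/mol plus 9.4 kcal/mol, which is 15.2 kcal/mol; the calculation in the conductor-like model of acetonitrile gives 14.7 kcal/mol; the two lie 0.5 kcal/mol apart, inside the margin; had nothing been added, 8.9 kcal/mol would lie between the two. B3LYP-D3(BJ)/def2-SVP puts this step's gas-phase barrier too low: on the same geometries ωB97M-V/def2-TZVP gives 12.8 kcal/mol.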